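`COC[CH2:6][C:5]Cl`

Notes for later. On C5 sits a chlorine, and on C6 a methoxymethyl group and two hydrogens, one of them H6, in `COC[CH2:6][C:5]Cl>>COC/[CH:6]=[CH:5]\Cl`. The step drawn here, read from left to right, is a 1,2-shift of hydrogen in a singlet carbene. The left side is a chlorocarbene with an ether chain, `COC[CH2:6][C:5]Cl`, and C5 is its carbene carbon, bonded to chlorine and C6 alone. The methoxymethyl group joins C6 through its methylene carbon, and the oxygen is bonded to that methylene and to a methyl group. The right side is a chloroalkene with the same ether chain, `COC/[CH:6]=[CH:5]\Cl`. H6-C5 is the new bond, and H6-C6 is gone. C6-C5 rises to a double bond. On the product side, C5 carries chlorine and the former H6, while C6 carries one hydrogen and the methoxymethyl group. As drawn, chlorine and the methoxymethyl group stand cis across that double bond. By reaction energy is meant the difference between the reactant and the product, each at its lowest located minimum; the two levels differ in how the energy is computed, not in the structures: the geometries are those of B3LYP-D3(BJ)/def2-SVP; all energies are electronic energies in the gas phase. At B3LYP-D3(BJ)/def2-SVP this step's reaction energy is -61.0 kcal/mol; at B3LYP-D3(BJ)/def2-TZVP it is -59.6 kcal/mol: a shift of +1.4 kcal/mol. In this class, with 117 steps counted, the median shift is +1.5 kcal/mol and eight of ten fall between +0.7 kcal/mol and +2.2 kcal/mol; among those counted, this step lies inside that span. As to a further step of the class, add 1.5 kcal/mol to the value at B3LYP-D3(BJ)/def2-SVP, and the result estimates that step's reaction energy at B3LYP-D3(BJ)/def2-TZVP, usually to within 0.8 kcal/mol, as far as that span reaches from the median; that margin is on the change of level alone. Worked on this step, -61.0 kcal/mol plus 1.5 kcal/mol makes -59.5 kcal/mol, against -59.6 kcal/mol at B3LYP-D3(BJ)/def2-TZVP, 0.1 kcal/mol away, inside the margin.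

How often such an estimate holds was counted on some computed cases of the class; for further cases it may hold less often.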